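Student: When this silyl ketene acetal rearranges, which bond goes first, and where on the way does the energy peak?

Start with what the drawing tells you. The reactant is `C[Si](C)(C)O[C:2](=[CH2:3])[O:6][CH2:1]/[CH:4]=[CH:5]/Cl`. C2 carries two oxygen atoms: one bears the trimethylsilyl group, the other is O6, which is tied to the methylene carbon C1. C2 is also doubly bonded to the terminal methylene C3. On the other side of O6 the chain runs from C1 to C4 and on to C5, with a double bond between C4 and C5 and a chlorine atom on C5. The product is `C[Si](C)(C)O[C:2]([CH2:3][C@H:5](Cl)[CH:4]=[CH2:1])=[O:6]`. Comparing the two drawings, C3-C5 forms and O6-C1 breaks. Around them, C2-O6 rises to a double bond, C1-C4 rises to a double bond, C3-C2 drops to a single bond, and C4-C5 drops to a single bond. C5, which keeps its chlorine, becomes a stereocentre. The reacting atoms make a ring of six atoms at the transition state, and its shape in the calculation is a boat.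

That leaves your questions open. How long are the two critical bonds at the start of the stretch in which the bonds change? Where does the top of the path lie? Do the making and the breaking go side by side or in sequence?

Two conventions are needed to follow the path. On the energies: energies are given in electronic energy at B3LYP-D3(BJ)/def2-SVP in the gas phase, unless something else is named, and a barrier is counted from the minimum at the reactant end of the path. On the bonds: by bond order is meant the Wiberg bond order in the IAO basis.

Look now at the distance between the two carbon ends that have to meet, and at the link from the oxygen to the methylene carbon, near the start. In the computed path, 1% into the stretch of the path in which the bonds change, the electronic energy at B3LYP-D3(BJ)/def2-SVP in the gas phase stands at 10.8 kcal/mol above the minimum at the reactant end of the path; C3-C5 is 2.80 Å long (bond order 0.03), O6-C1 is 1.48 Å long (0.86).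

Next, keep your eye on the same two contacts at the middle of the stretch. There, 50% into that stretch the energy stands at 18.8 kcal/mol; C3-C5 is 2.35 Å long (bond order 0.43), O6-C1 is 2.07 Å long (0.25).

The top of the path must be located somewhere. According to the calculation, the transition state lies at 36% of the stretch of the path in which the bonds change.

How high is that top? For the path itself the calculation finds a 21.3 kcal/mol barrier in electronic energy above the minimum at the reactant end of the path at B3LYP-D3(BJ)/def2-SVP in the gas phase. A second energy evaluation on the same geometries yields a 27.1 kcal/mol barrier in electronic energy above the minimum at the reactant end of the path at ωB97M-V/def2-TZVP//B3LYP-D3(BJ)/def2-SVP in the gas phase.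

That brings us to your question about sequence. Following the bond orders from one end to the other, along the path O6-C1 changes before C3-C5.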